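`[CH2:2]=[CH:4][CH:6]=[CH2:9].c1cncc(C[CH:5]=[O:3])c1`

Let us start with what both reactions share on the board. The aldehyde is the same in both, `c1cncc(C[CH:5]=[O:3])c1`, with its pyridine ring hanging off a methylene group, and its reacting atoms are the carbonyl carbon C5 and the oxygen O3. Its partner in both is a chain of four carbons, C2, C4, C6 and C9, with two double bonds. We can write the parent case out in full: `[CH2:2]=[CH:4][CH:6]=[CH2:9].c1cncc(C[CH:5]=[O:3])c1>>c1cncc(C[C@@H:5]2[CH2:2][CH:4]=[CH:6][CH2:9][O:3]2)c1`. Two new bonds appear, C2-C5 and C9-O3. Reading the drawing, C5-O3 drops to a single bond, C2-C4 and C6-C9 drop to single bonds, and C4-C6 rises to a double bond. A six-membered ring closes, with oxygen as its one heteroatom. At each transition state the reacting atoms form a ring of six atoms, and both are endo.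

Now for the one change. The hydrogen member has a plain hydrogen on C9, and the bromo member has a bromine there instead, in the partner `Br/[CH:9]=[CH:6]/[CH:4]=[CH2:2]`. So the new group sits directly on a reacting atom, one that gains a bond to O3, while C2 stands at the opposite end of the chain. That leaves us with some open questions. What happens to the barrier? Do the two new bonds respond in the same way? Where does each step end?

A word on the energies: the level is ωB97M-V/def2-TZVP//B3LYP-D3(BJ)/def2-SVP in the gas phase, the energies are given in electronic energy and a barrier is counted from the separated molecules, unless something else is named. We take the barrier now. In the calculation, going from the hydrogen member to the bromo member lowers the barrier in electronic energy above the separated molecules at ωB97M-V/def2-TZVP//B3LYP-D3(BJ)/def2-SVP in the gas phase by 2.1 kcal/mol, from 24.1 kcal/mol to 22.0 kcal/mol.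

Let us look inside the two transition states, and here bond orders are Wiberg bond orders in the IAO basis, at B3LYP-D3(BJ)/def2-SVP. The bromine stands on C9. The bond to take up now is C9-O3, the one closing on that very carbon. How long is it in each structure? The optimised geometries have it that C9-O3 at the transition state of the hydrogen member, 2.03 Å, is shorter than that bond at the transition state of the bromo member, 2.16 Å. And how far has it come in bond order? On that count, the share of its change in bond order that C9-O3 has made at the transition state of the bromo member, 25%, is smaller than that at the transition state of the hydrogen member, 37%.

Then we walk along the chain to its other end, where C2 meets the carbonyl carbon C5. What do we find there? For the distance, C2-C5 at the transition state of the hydrogen member, 2.04 Å, is longer than that bond at the transition state of the bromo member, 1.92 Å. For the bond order, the share of its change in bond order that C2-C5 has made at the transition state of the hydrogen member, 48%, is smaller than that at the transition state of the bromo member, 54%.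

Next we set the two new bonds of one structure against each other. Within the bromine-bearing structure, at the transition state of the bromo member, C9-O3 is less advanced than C2-C5. Where does each saddle point stand on its path? Here the transition state of the hydrogen member is central, and the transition state of the bromo member is early.

That leaves the far end of the path, the two finished rings. As computed, the reaction energy in electronic energy between the separate, relaxed molecules of the two sides at ωB97M-V/def2-TZVP//B3LYP-D3(BJ)/def2-SVP in the gas phase for the hydrogen member, -29.0 kcal/mol, is higher than that for the bromo member, -31.7 kcal/mol.

Does the C2-C5 distance at the transition state go along with the barrier here?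

In this pair the lower barrier in electronic energy above the separated molecules at ωB97M-V/def2-TZVP//B3LYP-D3(BJ)/def2-SVP in the gas phase goes with the shorter C2-C5 distance at the transition state.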